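`C[CH:5](C)[CH2:3][O:6][C:8](C(F)(F)F)=[O:7]`

Notes on this step, for later. C5 carries two methyl groups and H5. Next to it sits C3, a methylene end bonded to O6. O6 is bonded to C8, which also carries the carbonyl oxygen O7 and a trifluoromethyl group.

The step as drawn: `C[CH:5](C)[CH2:3][O:6][C:8](C(F)(F)F)=[O:7]>>C[C:5](C)=[CH2:3].FC(F)(F)[C:8](=[O:6])[OH:7]`

The step drawn here, read from left to right, is an ester pyrolysis (syn elimination of an acid from a carboxylic or carbonic ester).

Bonds to track: H5-O7 forms, H5-C5 breaks, C3-O6 breaks. C5-C3 rises to a double bond, O6-C8 rises to a double bond, C8-O7 drops to a single bond. The reacting atoms form a ring of six atoms at the transition state.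

How high should this be from the structures alone? The forecaster thought the step would be demanding because the hydrogen transfer and the carbon-oxygen cleavage would have to proceed together. The forecaster reasoned that the primary carbon C3 could hold only a small positive charge, and that this would keep the barrier on the high side. It reasoned that the hydrogen on the tertiary carbon C5 should transfer more easily. The forecaster judged the trifluoromethyl group on C8 to be the strongest accelerating factor, because it should make the departing fragment a much better leaving group. The forecaster concluded that the barrier would end up somewhat below that of a plain acetate of a primary alcohol.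

For the overall energy, the forecaster reasoned that swapping a carbon-oxygen sigma bond and a carbon-hydrogen bond for a carbon-carbon pi bond and an oxygen-hydrogen bond would leave the step uphill in electronic energy. It expected the stabilised alkene and the strong oxygen-hydrogen bond to limit the cost.

Now, what does "the barrier" mean here? The level is ωB97M-V/def2-TZVP//B3LYP-D3(BJ)/def2-SVP in the gas phase and the energies are given in electronic energy, unless something else is named; a barrier is counted from the reactant at its lowest located minimum.

The calculation gives a barrier of 51.4 kcal/mol in electronic energy above the reactant at its lowest located minimum at ωB97M-V/def2-TZVP//B3LYP-D3(BJ)/def2-SVP in the gas phase.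

On the climb itself, the blind forecast of 43.0 kcal/mol for the barrier in electronic energy above the reactant at its lowest located minimum at ωB97M-V/def2-TZVP//B3LYP-D3(BJ)/def2-SVP in the gas phase was 8.4 kcal/mol too low.

Next kind of energy: adding the zero-point term yields a barrier of 46.6 kcal/mol in electronic energy with zero-point energy above the reactant at its lowest located minimum at ωB97M-V/def2-TZVP//B3LYP-D3(BJ)/def2-SVP in the gas phase.

The next term is the heat content needed to reach the saddle point from the reactant at constant pressure.

Here that comes to a barrier of 46.7 kcal/mol in enthalpy above the reactant at its lowest located minimum at ωB97M-V/def2-TZVP//B3LYP-D3(BJ)/def2-SVP in the gas phase.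

Free energy brings in a barrier of 46.4 kcal/mol in free energy (harmonic, 1 atm) above the reactant at its lowest located minimum at ωB97M-V/def2-TZVP//B3LYP-D3(BJ)/def2-SVP in the gas phase.

Going from electronic energy to free energy (harmonic, 1 atm) at B3LYP-D3(BJ)/def2-SVP in the gas phase lowers the barrier, counted from the reactant at its lowest located minimum, by 5.0 kcal/mol.

A separate treatment of the low modes leaves a barrier of 46.4 kcal/mol in free energy (low modes after Grimme, 1 atm) above the reactant at its lowest located minimum at ωB97M-V/def2-TZVP//B3LYP-D3(BJ)/def2-SVP in the gas phase.

With the other standard state, the harmonic case stands at a barrier of 46.4 kcal/mol in free energy (harmonic, 1 M) above the reactant at its lowest located minimum at ωB97M-V/def2-TZVP//B3LYP-D3(BJ)/def2-SVP in the gas phase.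

The low-mode case then stands at a barrier of 46.4 kcal/mol in free energy (low modes after Grimme, 1 M) above the reactant at its lowest located minimum at ωB97M-V/def2-TZVP//B3LYP-D3(BJ)/def2-SVP in the gas phase.

Then the starting point of the count. Taking the minimum at the reactant end of the path as the zero, the computed climb is a barrier of 51.4 kcal/mol in electronic energy above the minimum at the reactant end of the path at ωB97M-V/def2-TZVP//B3LYP-D3(BJ)/def2-SVP in the gas phase.

Last, where the step leads. The path closes with a 9.5 kcal/mol reaction energy in electronic energy between the minima at the two ends of the path at ωB97M-V/def2-TZVP//B3LYP-D3(BJ)/def2-SVP in the gas phase.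

The geometry method has a 9.7 kcal/mol reaction energy in electronic energy between the minima at the two ends of the path at B3LYP-D3(BJ)/def2-SVP in the gas phase.

Separating the products gives a 16.9 kcal/mol reaction energy in electronic energy between the separate, relaxed molecules of the two sides at ωB97M-V/def2-TZVP//B3LYP-D3(BJ)/def2-SVP in the gas phase.

The blind forecast of 11.0 kcal/mol for the reaction energy in electronic energy between the separate, relaxed molecules of the two sides at ωB97M-V/def2-TZVP//B3LYP-D3(BJ)/def2-SVP in the gas phase was 5.9 kcal/mol too low.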